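I have one step computed in two ways: how far apart do its two barriers lie, and what do I allow for on a next step of the same class?

Good question, and we start from the structures, with the step as drawn: `CC(C)C[SiH2:9][C:7](C)=[O:5]>>CC(C)C[SiH2:9][O:5][C:7]C`. As drawn, from left to right, this step is a 1,2-shift of silicon from carbon to oxygen in an acylsilane.

Read the groups off the left-hand side, `C[C:7](=[O:5])[SiH2:9]CC(C)C`, atom by atom. The reacting carbon, C7, is a carbonyl carbon. It carries a methyl group, a double bond to O5 and a single bond to Si9, and those atoms make up an acetyl group on silicon. O5 is bonded to C7 alone. Si9 has four bonds as drawn: one to C7, two to hydrogen, and one to the methylene carbon of an isobutyl group. That isobutyl group is a methylene carbon joined to a carbon with two methyl groups. It stands on the silicon on both sides of the arrow, and so do the two hydrogens. Neither side carries a formal charge, and the two sides hold the same atoms, so the product is an isomer of the reactant.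

Now the changes, which all lie among three atoms: Si9, C7 and O5. Si9-C7 breaks. The new bond is Si9-O5. C7-O5 drops to a single bond. What is new in the product, `C[C:7][O:5][SiH2:9]CC(C)C`, is an oxygen that bears two single bonds, one to silicon and one to carbon. C7 now has two bonds, to the methyl group and to O5, and is drawn as a carbene carbon.

On geometries from B3LYP-D3(BJ)/def2-SVP throughout: electronic energies in the gas phase, with barriers from the reactant at its lowest located minimum. The barrier of this step: 37.0 kcal/mol at B3LYP/def2-SVP; 37.1 kcal/mol at B3LYP-D3(BJ)/def2-SVP; the move, +0.1 kcal/mol. In its class, 41 steps computed alike, the same change comes to +1.4 kcal/mol in the median and to between +0.5 kcal/mol and +2.1 kcal/mol in eight of ten: this step lies under the lower end of that span. The barrier at B3LYP/def2-SVP with the class's median added came within 0.9 kcal/mol of the barrier at B3LYP-D3(BJ)/def2-SVP in eight of ten or more of these steps: allow for as much on a next step of the class. This step's own sum, 38.4 kcal/mol, misses its barrier at B3LYP-D3(BJ)/def2-SVP by 1.3 kcal/mol: more than the allowance; without the median added the miss is 0.1 kcal/mol; this step is itself among the 41 steps counted.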